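`FC(F)(F)c1cs[c:9]([N:8]=[N+:1]=[N-:2])[n:7]1`

Look at the left-hand structure with me, and start at C9. Which groups sit there? C9 is the ring carbon between the sulfur and N7, and it carries the azide chain N8, N1, N2. In that chain N1 is drawn with a formal plus and N2 with a formal minus. What sits next to N7? On its other side stands the ring carbon that bears the trifluoromethyl group. The remaining ring carbon carries one hydrogen and joins that carbon to the sulfur.

Here is the step as drawn: `FC(F)(F)c1cs[c:9]([N:8]=[N+:1]=[N-:2])[n:7]1>>FC(F)(F)c1cs[c:9]2[n:8][n:1][n:2][n:7]12`. The step drawn here, read from left to right, is an azide-tetrazole ring closure.

What can you read off the two sides? Both hold the same atoms, and no atom joins or leaves. C9 has the same three neighbours on the left and on the right: the sulfur, N7 and N8. N2 and N7 stand apart on the left and are bonded on the right, so N7-N2 is the one new bond. The drawn product holds two five-membered rings that share one bond. The formal charges of the chain are gone on the right, and the trifluoromethyl group stays on its carbon.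

Three further bonds belong to this case, and for them you need a yardstick: the charges are IAO charges and the bond orders are of Wiberg's kind, in the IAO basis. By those computed bond orders, the value for C9-N8 goes up, while the values for N1-N2 and C9-N7 go down.

What is open, then? Where along the path does the transition state lie? How high is it? In how many stages do the bonds change? And where does the product end stand against the reactant end?

To walk the path you need one convention: unless something else is named, an energy here is an electronic energy at B3LYP-D3(BJ)/def2-SVP in the gas phase, and a barrier is counted from the minimum at the reactant end of the path.

We set off from the reactant end. Your eye belongs on the pair N7 and N2: on their distance, and on the bond order between them.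

27% into the stretch of the path in which the bonds change, the electronic energy at B3LYP-D3(BJ)/def2-SVP in the gas phase stands at 23.7 kcal/mol above the minimum at the reactant end of the path; N7-N2 is 2.16 Å long (bond order 0.25).

Now stay with the same pair and go on to the top of the profile. Where does the transition state lie? The transition state lies at 53% of the stretch of the path in which the bonds change, and judged by how far the bond changes have come, the transition state is central.

How high is that saddle point? The climb to it comes out as a 26.4 kcal/mol barrier in electronic energy above the minimum at the reactant end of the path at B3LYP-D3(BJ)/def2-SVP in the gas phase. Right beside it stands a 24.0 kcal/mol barrier in electronic energy above the minimum at the reactant end of the path at ωB97M-V/def2-TZVP//B3LYP-D3(BJ)/def2-SVP in the gas phase.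

In how many stages do the bonds change? Along the path the bonds change in one stage.

And the new bond itself: at what place does it reach the midpoint of its change? N7-N2 is half changed at 59% of the stretch of the path in which the bonds change.

Now look past the top, at N7 and N2 once again, and read their distance and their bond order on the far side of the saddle point.

75% into the stretch of the path in which the bonds change, the electronic energy at B3LYP-D3(BJ)/def2-SVP in the gas phase stands at 23.4 kcal/mol above the minimum at the reactant end of the path; N7-N2 is 1.66 Å long (bond order 0.82). The point at 75% of that stretch is not the path's end: its energy stands 12.8 kcal/mol above the minimum at the product end of the path. The step as a whole carries a 10.6 kcal/mol reaction energy in electronic energy between the minima at the two ends of the path at B3LYP-D3(BJ)/def2-SVP in the gas phase.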